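Student: How high is the barrier for this oxygen transfer, and how does the number depend on the level at which it is evaluated?

Tutor: Let us begin with the structures as drawn. The alkene `C/[CH:4]=[CH:9]/Br` carries a methyl group on C4 and a bromine atom on C9, on opposite sides of the double bond. The peracid `C[C:1](=[O:3])[O:6][OH:10]` has a carbonyl oxygen O3 on C1, and a chain that runs from C1 through O6 to O10, which bears H10. The products are the three-membered ring `C[C@H:4]1[C@H:9](Br)[O:10]1`, an epoxide, and `C[C:1]([OH:3])=[O:6]`, acetic acid.

Reading one side against the other tells which bonds must change. O10 ends up joined to both alkene carbons: C4-O10 forms and C9-O10 forms. The peroxide link O10-O6 breaks. H10 leaves O10, where O10-H10 breaks, and arrives on the carbonyl oxygen, where H10-O3 forms. C4-C9 drops to a single bond. In the acid, O6-C1 rises to a double bond and C1-O3 drops to a single bond.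

The saddle point and the minima on both sides were optimised at B3LYP-D3(BJ)/def2-SVP; every other level is a single point on those structures. Before any energy, the convention: the level is B3LYP-D3(BJ)/def2-SVP in the gas phase and the energies are given in electronic energy, unless something else is named; a barrier is counted from the separated molecules.

What does each of the other levels do to the barrier? To begin the row, going from B3LYP-D3(BJ)/def2-SVP to B3LYP-D3(BJ)/def2-TZVP//B3LYP-D3(BJ)/def2-SVP, in electronic energy in the gas phase, raises the barrier, counted from the separated molecules, by 1.5 kcal/mol. Next in the row, going from B3LYP-D3(BJ)/def2-SVP to PBE0-D3(BJ)/def2-TZVP//B3LYP-D3(BJ)/def2-SVP, in electronic energy in the gas phase, raises the barrier, counted from the separated molecules, by 4.9 kcal/mol. Then, going from B3LYP-D3(BJ)/def2-SVP to ωB97X-D/def2-TZVP//B3LYP-D3(BJ)/def2-SVP, in electronic energy in the gas phase, raises the barrier, counted from the separated molecules, by 11.7 kcal/mol. As the fourth, going from B3LYP-D3(BJ)/def2-SVP to M06-2X/6-31G(d)//B3LYP-D3(BJ)/def2-SVP, in electronic energy in the gas phase, raises the barrier, counted from the separated molecules, by 13.9 kcal/mol.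

How high, then, are the barriers themselves? The starting value is a barrier in electronic energy above the separated molecules at B3LYP-D3(BJ)/def2-SVP in the gas phase that comes to 14.8 kcal/mol. The first single point yields a barrier in electronic energy above the separated molecules at B3LYP-D3(BJ)/def2-TZVP//B3LYP-D3(BJ)/def2-SVP in the gas phase that comes to 16.3 kcal/mol. After it comes a barrier in electronic energy above the separated molecules at PBE0-D3(BJ)/def2-TZVP//B3LYP-D3(BJ)/def2-SVP in the gas phase that comes to 19.7 kcal/mol. The third single point has a barrier in electronic energy above the separated molecules at ωB97X-D/def2-TZVP//B3LYP-D3(BJ)/def2-SVP in the gas phase that comes to 26.5 kcal/mol. The remaining one shows a barrier in electronic energy above the separated molecules at M06-2X/6-31G(d)//B3LYP-D3(BJ)/def2-SVP in the gas phase that comes to 28.8 kcal/mol.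

And what of the energy of the whole step? The optimised minima give a -49.4 kcal/mol reaction energy in electronic energy between the separate, relaxed molecules of the two sides at B3LYP-D3(BJ)/def2-SVP in the gas phase. In the same order of levels, the calculation finds a -47.2 kcal/mol reaction energy in electronic energy between the separate, relaxed molecules of the two sides at B3LYP-D3(BJ)/def2-TZVP//B3LYP-D3(BJ)/def2-SVP in the gas phase. Then there is a -52.0 kcal/mol reaction energy in electronic energy between the separate, relaxed molecules of the two sides at PBE0-D3(BJ)/def2-TZVP//B3LYP-D3(BJ)/def2-SVP in the gas phase. It is followed by a -52.1 kcal/mol reaction energy in electronic energy between the separate, relaxed molecules of the two sides at ωB97X-D/def2-TZVP//B3LYP-D3(BJ)/def2-SVP in the gas phase. The row closes with a -54.9 kcal/mol reaction energy in electronic energy between the separate, relaxed molecules of the two sides at M06-2X/6-31G(d)//B3LYP-D3(BJ)/def2-SVP in the gas phase.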